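In `COc1cccc(/[C:1](=[CH:2]/[CH-:10][N+:7]#[C:8]C)[CH3:6])c1>>COc1cccc([C:1](/[CH:2]=[CH:10]\[N:7]=[CH:8]\C)=[CH2:6])c1`, the bond H6-C8 has to be made and the bond H6-C6 has to be broken. The step drawn here, read from left to right, is a [1,6] shift of hydrogen from a methyl group, cis to the dipole on the far carbon of the vinyl group, to the nitrile carbon of a C-vinyl nitrile ylide, giving a 2-azatriene. The reactant, `C[C:8]#[N+:7][CH-:10]/[CH:2]=[C:1](\[CH3:6])c1cccc(OC)c1`, is one neutral molecule with two formal charges: a plus on N7 and a minus on C10. The product, `[CH2:6]=[C:1](/[CH:2]=[CH:10]\[N:7]=[CH:8]\C)c1cccc(OC)c1`, is an isomer with no formal charges, and in it the atoms C6, C1, C2, C10, N7 and C8 form a chain of alternating double and single bonds. The two ends of this chain are C6 and C8, the carbons that give up and take up H6. On the reactant side, C6 is a methyl carbon holding H6, and C8 carries a methyl group and no hydrogen. With H6-C6 gone, C6 is a methylene end, and C6-C1 rises to a double bond. C1-C2 drops to a single bond, and C2-C10 rises to a double bond. The triple bond at N7 is drawn as a double bond on the product side, where C8 bears the former H6 beside its methyl group. C1 carries an aryl ring with a methoxy group meta to the point of attachment. The product is drawn with C1 and N7 cis across C2-C10, and with C10 and the methyl group on C8 trans across the double bond at N7. The level is B3LYP-D3(BJ)/def2-SVP in the gas phase, for geometries and harmonic frequencies too; throughout this class one molecule becomes another; each reaction energy is the difference between the reactant and the product, each at its lowest located minimum: what the product side has, less what the reactant side has; each species counts as an ideal gas at 1 atm, 298.15 K; what is called the entropy term is minus the temperature times the change of entropy: plus where entropy is lost, minus where it is gained. In electronic energy the reaction energy is -20.1 kcal/mol, in free energy -17.7 kcal/mol: this step's correction comes to +2.4 kcal/mol. The number of molecules stays the same, so translation and nearly all rotation carry over: the entropy term alone comes to +2.0 kcal/mol; zero-point energy and thermal enthalpy make up the other +0.4 kcal/mol of the correction. Class aside, over 17,607 computed steps in which one molecule becomes another, none larger than 26 non-hydrogen atoms, the middle one of the corrections is +0.1 kcal/mol; four in five stay between -1.6 kcal/mol and +3.1 kcal/mol; for a step whose class is not counted, that gives the rule by the count of molecules: the electronic reaction energy as it stands, margin 3.0 kcal/mol. +2.2 kcal/mol is the median correction of 166 counted steps of this one class; four in five of them lie from +1.3 kcal/mol to +3.2 kcal/mol; this step's own correction lies inside that range. The reaction energy in free energy of a further step of this class is estimated as its electronic reaction energy plus 2.2 kcal/mol, the margin being 1.0 kcal/mol, that range's farthest reach from its median, which covers at least four in five of the counted steps; the margins told here describe the correction's spread, not the reaction energy's accuracy. This step by the count of molecules: -20.1 kcal/mol unchanged, against -17.7 kcal/mol from the calculation, a gap of 2.4 kcal/mol, inside the count's margin of 3.0 kcal/mol. By the class's median, -20.1 kcal/mol plus 2.2 kcal/mol, the estimate for this step is -17.9 kcal/mol: a gap of 0.2 kcal/mol to the computed -17.7 kcal/mol, inside the class's margin of 1.0 kcal/mol; on this step the class's rule is the closer of the two.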